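`Br[C:8]#[CH:7].C[S:4][OH:5]`

C7-H5 and C8-S4 have to form and O5-H5 has to break in `Br[C:8]#[CH:7].C[S:4][OH:5]>>C[S@@:4]([C:8](Br)=[CH2:7])=[O:5]`. Read off the structures, H5 leaves O5 and ends on C7, while S4 keeps its methyl group and its oxygen and takes C8 as a new neighbour. C8 keeps its bromine, and C7-C8, a triple bond on the left, stands as a double bond on the right, while S4-O5 goes from a single to a double bond. As drawn, from left to right, this step is a syn addition of a sulfenic acid to an alkyne over five centres, giving the vinyl sulfoxide.

The saddle point and the minima on both sides were optimised at B3LYP-D3(BJ)/def2-SVP in gas phase, and every other level here is a single point on those structures. How high does the saddle point stand at the level of its own geometry? What does each of the other levels give for these structures, and how far does each number lie from the first one?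

As the convention for what comes, unless something else is named, an energy here is an electronic energy at B3LYP-D3(BJ)/def2-SVP in the gas phase and a barrier is counted from the separated molecules. The optimised saddle point has a barrier that comes to 4.1 kcal/mol in electronic energy above the separated molecules at B3LYP-D3(BJ)/def2-SVP in the gas phase. A change of method with the basis set kept gives a barrier that comes to 10.1 kcal/mol in electronic energy above the separated molecules at B3LYP/def2-SVP//B3LYP-D3(BJ)/def2-SVP in the gas phase. A change of basis set alone brings a barrier that comes to 5.6 kcal/mol in electronic energy above the separated molecules at B3LYP-D3(BJ)/def2-TZVP//B3LYP-D3(BJ)/def2-SVP in the gas phase. The remaining level differs from the geometry's own in both method and basis set, and for this saddle point the calculation finds a barrier that comes to 10.4 kcal/mol in electronic energy above the separated molecules at M06-2X/def2-TZVP//B3LYP-D3(BJ)/def2-SVP in the gas phase.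

Now the two ends of the step, in the same order of levels. The optimised minima have a reaction energy that comes to -33.4 kcal/mol in electronic energy between the separate, relaxed molecules of the two sides at B3LYP-D3(BJ)/def2-SVP in the gas phase. With the basis set kept and the method changed comes a reaction energy that comes to -26.9 kcal/mol in electronic energy between the separate, relaxed molecules of the two sides at B3LYP/def2-SVP//B3LYP-D3(BJ)/def2-SVP in the gas phase. The change of basis set alone brings a reaction energy that comes to -40.4 kcal/mol in electronic energy between the separate, relaxed molecules of the two sides at B3LYP-D3(BJ)/def2-TZVP//B3LYP-D3(BJ)/def2-SVP in the gas phase. The remaining level yields a reaction energy that comes to -35.0 kcal/mol in electronic energy between the separate, relaxed molecules of the two sides at M06-2X/def2-TZVP//B3LYP-D3(BJ)/def2-SVP in the gas phase.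

What separates each barrier from the one at the geometry's own level? For the change of method, going from B3LYP-D3(BJ)/def2-SVP to B3LYP/def2-SVP//B3LYP-D3(BJ)/def2-SVP, in electronic energy in the gas phase, raises the barrier, counted from the separated molecules, by 6.0 kcal/mol. For the change of basis set, going from B3LYP-D3(BJ)/def2-SVP to B3LYP-D3(BJ)/def2-TZVP//B3LYP-D3(BJ)/def2-SVP, in electronic energy in the gas phase, raises the barrier, counted from the separated molecules, by 1.5 kcal/mol. For the change of both, going from B3LYP-D3(BJ)/def2-SVP to M06-2X/def2-TZVP//B3LYP-D3(BJ)/def2-SVP, in electronic energy in the gas phase, raises the barrier, counted from the separated molecules, by 6.3 kcal/mol.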